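`C/[CH:6]=[N:5]/[C:2](C)=[CH:1]/C`

One bond has to be made: C6-C1 forms. No bond of the skeleton breaks. Around the new bond the drawn structures shift their double bonds: C2-C1 drops to a single bond, C2-N5 rises to a double bond, and C6-N5 drops to a single bond. The open chain `C/[CH:6]=[N:5]/[C:2](C)=[CH:1]/C` becomes the cyclic `C[CH:6]1[N:5]=[C:2](C)[CH:1]1C`, and the two ends of the chain, C6 and C1, are the atoms that have to meet. At the saddle point the reacting atoms C1, C2, N5 and C6 form a ring of four atoms.

What has to be known before any height is quoted? From where the barrier is counted, in which kind of energy, and at which level the structures were optimised. On all of this, barriers are counted from the minimum at the reactant end of the path; unless something else is named they are given in electronic energy, in the gas phase, at B3LYP-D3(BJ)/def2-SVP. The saddle point and the minima on both sides were optimised there; each other level is a single point on those structures.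

A sceptic then asks how much the quoted barrier depends on the level named beside it. How high is the barrier when the same structures are evaluated elsewhere? Which way does each change of level move it, and by how much?

Take the shifts before the heights. The nearest change of name goes to B3LYP/def2-SVP: set against B3LYP-D3(BJ)/def2-SVP, B3LYP/def2-SVP//B3LYP-D3(BJ)/def2-SVP moves the barrier, counted from the minimum at the reactant end of the path, by 0.3 kcal/mol, which counts as about the same, both in electronic energy in the gas phase. The next change goes to ωB97M-V/def2-TZVP: set against B3LYP-D3(BJ)/def2-SVP, ωB97M-V/def2-TZVP//B3LYP-D3(BJ)/def2-SVP moves the barrier, counted from the minimum at the reactant end of the path, by 0.9 kcal/mol, which counts as about the same, both in electronic energy in the gas phase.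

Now the heights themselves, in the same order of levels. At the geometry's own level the ring closure has a 37.0 kcal/mol barrier in electronic energy above the minimum at the reactant end of the path at B3LYP-D3(BJ)/def2-SVP in the gas phase. The single point next in line yields a 37.3 kcal/mol barrier in electronic energy above the minimum at the reactant end of the path at B3LYP/def2-SVP//B3LYP-D3(BJ)/def2-SVP in the gas phase. For the remaining level the computed value is a 36.1 kcal/mol barrier in electronic energy above the minimum at the reactant end of the path at ωB97M-V/def2-TZVP//B3LYP-D3(BJ)/def2-SVP in the gas phase.

What is left to ask is where the cyclic product lies against the open chain. The geometry's own level assigns the step a reaction energy of 5.0 kcal/mol in electronic energy between the minima at the two ends of the path at B3LYP-D3(BJ)/def2-SVP in the gas phase. On the same structures the second level returns a reaction energy of 5.5 kcal/mol in electronic energy between the minima at the two ends of the path at B3LYP/def2-SVP//B3LYP-D3(BJ)/def2-SVP in the gas phase. The third level has a reaction energy of 0.8 kcal/mol in electronic energy between the minima at the two ends of the path at ωB97M-V/def2-TZVP//B3LYP-D3(BJ)/def2-SVP in the gas phase.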